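Before any numbers, I look at the drawing. Start with the triple bond of `COB(OC)[C:6]#[CH:1]`. C6 carries boron with its two methoxy groups, and C1 carries a single hydrogen. The partner, `[N-:5]=[N+:3]=[O:4]`, is a chain of three atoms: the terminal nitrogen N5, the central nitrogen N3 and the oxygen O4. As drawn, N5 bears the formal negative charge and N3 the formal positive charge.

Each end of that chain has to find one alkyne carbon, and there are two ways to pair them. One way is `[N-:5]=[N+:3]=[O:4].COB(OC)[C:6]#[CH:1]>>COB(OC)[c:6]1[o:4][n:3][n:5][cH:1]1`. Here O4-C6 forms and N5-C1 forms. In `COB(OC)[c:6]1[cH:1][n:5][n:3][o:4]1`, C6 is bonded to boron, O4 and C1. This is the substituted carbon at oxygen path. The other way is `[N-:5]=[N+:3]=[O:4].COB(OC)[C:6]#[CH:1]>>COB(OC)[c:6]1[n:5][n:3][o:4][cH:1]1`. Here O4-C1 forms and N5-C6 forms. In `COB(OC)[c:6]1[cH:1][o:4][n:3][n:5]1`, C6 is bonded to boron, N5 and C1. This is the substituted carbon at nitrogen path. Both products hold a five-membered ring of two carbons, two nitrogens and one oxygen, and in both N3 stands between O4 and N5. The same atoms end up in the ring, so the choice lies purely in which end meets which carbon.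

The forecaster reasoned that N5 would be the nucleophilic end of the chain, which is probably mistaken, as in nitrous oxide the oxygen is usually taken to be the nucleophilic end. It reasoned that the oxygen end would be hard and a poor partner for a new bond to carbon. The forecaster thought that the empty orbital on boron would make the alkyne electron-poor and, mistakenly, that it would polarize the alkyne's lowest unoccupied orbital onto C6; such an acceptor in fact polarizes that orbital toward the far carbon, C1. From these premises, the forecaster expected that N5 would pair with C6 and that C1 would pair with oxygen. On the same premises, it argued that oxygen on C6 would be a mismatch of electron demand. The forecaster assumed that boron could take up lone-pair density from N5 as it neared C6. The forecaster expected that the substituted carbon at nitrogen path would have the lower barrier.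

The level is ωB97M-V/def2-TZVP//B3LYP-D3(BJ)/def2-SVP in the gas phase, the energies are given in electronic energy and a barrier is counted from the separated molecules, unless something else is named. As to the two barriers, the blind forecast that the substituted carbon at nitrogen path would have the lower barrier does not hold: the barrier in electronic energy above the separated molecules at ωB97M-V/def2-TZVP//B3LYP-D3(BJ)/def2-SVP in the gas phase on the substituted carbon at nitrogen path, 27.1 kcal/mol, and that on the substituted carbon at oxygen path, 27.5 kcal/mol, are about the same. Set side by side, the barrier in electronic energy above the separated molecules at ωB97M-V/def2-TZVP//B3LYP-D3(BJ)/def2-SVP in the gas phase of the substituted carbon at oxygen path and that of the substituted carbon at nitrogen path lie 0.4 kcal/mol apart, which counts as about the same. The substituted carbon at nitrogen path and the substituted carbon at oxygen path lie too close to name a winner.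

What do the two saddle points look like? At each one the reacting atoms form a ring of five atoms. The new bonds to follow are O4-C6 and N5-C1 on one path, and O4-C1 and N5-C6 on the other. By bond order is meant the Wiberg bond order in the IAO basis, at B3LYP-D3(BJ)/def2-SVP. The transition state is early in both paths. Take the substituted carbon at oxygen path: O4-C6 has made 21% of its change in bond order at the transition state of the substituted carbon at oxygen path, and N5-C1 has made 35% of its change in bond order. Now the substituted carbon at nitrogen path: O4-C1 has made 27% of its change in bond order at the transition state of the substituted carbon at nitrogen path, and N5-C6 has made 30% of its change in bond order.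

How do the two paths compare once each pair of new bonds is averaged? The mean share of their change in bond order that the two forming bonds have made at the transition state of the substituted carbon at nitrogen path, 29%, and that at the transition state of the substituted carbon at oxygen path, 28%, are about the same. And how evenly do the two new bonds share the work at each saddle point? The synchronicity at the transition state of the substituted carbon at nitrogen path, 0.94, is larger than that at the transition state of the substituted carbon at oxygen path, 0.76.

The finished rings come next, the two isomers that differ in the atom next to the boron-bearing carbon. The reaction energy in electronic energy between the separate, relaxed molecules of the two sides at ωB97M-V/def2-TZVP//B3LYP-D3(BJ)/def2-SVP in the gas phase on the substituted carbon at nitrogen path, -42.9 kcal/mol, and that on the substituted carbon at oxygen path, -42.2 kcal/mol, are about the same. The barriers can be read a second way as well: the barrier in electronic energy above the separated molecules at B3LYP-D3(BJ)/def2-SVP in the gas phase on the substituted carbon at oxygen path, 21.0 kcal/mol, is lower than that on the substituted carbon at nitrogen path, 22.1 kcal/mol.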